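`N#CC/[CH:4]=[CH:7]/[CH2:2][B:3](Cl)Cl>>N#CC[C@H:4]([CH:7]=[CH2:2])[B:3](Cl)Cl`

`Cl[B:3](Cl)[CH2:2]/[CH:7]=[CH:4]/c1ccccc1>>Cl[B:3](Cl)[C@H:4](c1ccccc1)[CH:7]=[CH2:2]`

Each of the two reactions drawn here, read from left to right, is a 1,3-borotropic shift of an allylboron compound.

In the cyanomethyl member and the phenyl member alike, the reacting frame is a chain of three carbon atoms, C2, C7 and C4. The methylene carbon C2 carries B3, the boron atom of a dichloroboryl group, and a double bond joins C7 to C4. The drawn change of bonds is also shared: B3-C4 forms and B3-C2 breaks in the same step. C7-C4 drops to a single bond, and C2-C7 rises to a double bond. Both chlorine atoms remain on B3 from reactant to product. The one group that differs sits on C4, an atom that gains a bond to boron. In the cyanomethyl member, C4 is bonded to a methylene carbon that bears a cyano group, which places the cyano group one atom away from C4. In the phenyl member, C4 is bonded directly to a carbon of the benzene ring. Neither group lies on C2 or C7. Each product has boron on C4, which now bears B3, one hydrogen, the varied group and a vinyl group built from C7 and C2, with C2 as its terminal methylene carbon. In each product as drawn, C4 is a stereocentre.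

All barriers here are electronic energies from one level, B3LYP-D3(BJ)/def2-SVP; each structure is the one optimised in the gas phase, with the solvent model added by a single-point calculation; which barrier is the lower is said only for gaps over 1.0 kcal/mol; either member's barrier starts from the reactant at its lowest located minimum.

The cyanomethyl member comes to a barrier of 24.7 kcal/mol in the gas phase, the phenyl member to one of 26.0 kcal/mol; between the two lies a gap of 1.3 kcal/mol, the cyanomethyl member being the lower.

In a conductor-like polarizable continuum model of acetonitrile one finds a barrier of 22.1 kcal/mol for the cyanomethyl member and of 23.1 kcal/mol for the phenyl member; with 1.0 kcal/mol between the two, the barriers are too close to call.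

Going from the gas phase to the conductor-like model of acetonitrile, the barrier of the cyanomethyl member moves by -2.6 kcal/mol, that of the phenyl member by -2.9 kcal/mol; with its sign, as the phenyl member's barrier less the cyanomethyl member's, the gap reads +1.3 kcal/mol and then +1.0 kcal/mol: a move of 0.3 kcal/mol.

Among 130 counted pairs that 95 reactions of the class form, the sizes of the moves have these medians: 2.6 kcal/mol for a barrier, 0.3 kcal/mol for a gap; for eight of ten gaps the move is 0.5 kcal/mol or less; of the 88 pairs whose gap is called in the gas phase, the order in the conductor-like model of acetonitrile is the same in 82, the reverse in none and too close to call in 6; the count takes in this pair too.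

With a further pair of the class in view, the gap in the gas phase stands for the gap in the conductor-like model of acetonitrile, give or take 0.5 kcal/mol in eight cases of ten; a barrier by itself moves by 2.6 kcal/mol in the median, at least twice as far as a gap (0.3 kcal/mol); none of these numbers says how accurate the continuum model is.

With 0.3 kcal/mol, the move of this pair's gap lies within the allowance of 0.5 kcal/mol; the pair's order, called in the gas phase, comes too close to call in the conductor-like model of acetonitrile.

How often such an estimate holds was counted on some computed cases of the class; for further cases it may hold less often.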